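How high is the barrier of this step, `FC(F)(F)/[CH:3]=[CH:9]/[CH2:5][B:7]1OCCO1>>FC(F)(F)[C@H:3]([CH:9]=[CH2:5])[B:7]1OCCO1`, and what does its transition state look like?

The forecaster pictured boron bridging C3 and C5 in a cyclic transition state. As drawn, from left to right, this step is a 1,3-borotropic shift of an allylboron compound.

Let us read the drawing closely, because everything that comes later rests on it. Three carbons, C3, C9 and C5, make up the allyl unit, with C9 in the middle. In the reactant, boron sits on the methylene carbon C5, and the double bond joins C3 and C9. In the product, boron sits on C3, which also carries the trifluoromethyl group, and the double bond joins C9 and C5. So B7-C5 breaks and B7-C3 forms. C5-C9 rises to a double bond, and C9-C3 drops to a single bond. The ring that holds boron has five members, two of them oxygen atoms, and it stays intact.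

From that ring the forecaster reasoned that the oxygen lone pairs would donate strongly into the empty p orbital on boron. That would leave boron a poor electrophile, and its bridging contact with the alkene should be weak. Such a boron should push the barrier above what a dialkylboron group would show. The forecaster expected both partial bonds to stay long in a bridged geometry. The forming B7-C3 bond should be slightly shorter than the breaking B7-C5 bond. The forecaster expected the step to be mildly uphill because the product would trade an internal alkene for a terminal one. An uphill step should put the transition state a little past the midpoint. The forecaster concluded that the near-symmetry of the allyl framework would keep the position central.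

Now to the calculation, one item at a time, with geometry at the start and energy at the end. It locates a saddle point with a single imaginary frequency of 472i cm-1. Along the path the computed structures have B7-C3 measuring 1.58 Å at the product end of the path and B7-C3 measuring 1.86 Å at the transition state. The forecast of 2.12 Å for B7-C3 was 0.26 Å too long. For the bond that breaks, they have B7-C5 measuring 1.58 Å at the reactant end of the path and B7-C5 measuring 1.87 Å at the transition state. The forecast of 2.22 Å for B7-C5 was 0.35 Å too long. Set side by side, B7-C3 at the transition state, 1.86 Å, and B7-C5, 1.87 Å, are about the same.

A second measure needs a definition: by bond order is meant the Wiberg bond order in the IAO basis, by charge the IAO charge, at B3LYP-D3(BJ)/def2-SVP. With that in hand, ask how much bonding each contact carries. The two partial bonds to boron carry a B7-C3 bond order of 0.47 at the transition state and a B7-C5 bond order of 0.48. In the carbon chain, the two links carry a C5-C9 bond order of 1.32 and a C9-C3 bond order of 1.23.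

How far has each bond come? B7-C3 stands at 50% of its change in bond order, and B7-C5 stands at 51% of its change in bond order. At the transition state, B7-C5 and B7-C3 are about equally far along. The motion at the saddle point gives a second view of the same pair. B7-C3 makes up 51% of the stretching of the two forming and breaking bonds in the imaginary mode, and B7-C5 makes up 49% of the stretching of the two forming and breaking bonds in the imaginary mode. The path runs in one stage. As to where the saddle point lies, the blind forecast that the transition state would be central holds: the saddle point is central.

Energy remains. The level is ωB97M-V/def2-TZVP//B3LYP-D3(BJ)/def2-SVP in the gas phase and the energies are given in electronic energy, unless something else is named; a barrier is counted from the minimum at the reactant end of the path. For the overall step, the calculation has a reaction energy of 1.2 kcal/mol in electronic energy between the minima at the two ends of the path at ωB97M-V/def2-TZVP//B3LYP-D3(BJ)/def2-SVP in the gas phase. The climb comes out as a barrier of 41.6 kcal/mol in electronic energy above the minimum at the reactant end of the path at ωB97M-V/def2-TZVP//B3LYP-D3(BJ)/def2-SVP in the gas phase. The blind forecast of 34.0 kcal/mol for the barrier in electronic energy above the minimum at the reactant end of the path at ωB97M-V/def2-TZVP//B3LYP-D3(BJ)/def2-SVP in the gas phase was 7.6 kcal/mol too low.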